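`CO[C:1](OC)=[C:7]=O.C[C:6]#[CH:4]>>CO[C:1]1(OC)[C:7](=O)[C:6](C)=[CH:4]1`

`COC[C:1](COC)=[C:7]=O.C[C:6]#[CH:4]>>COC[C:1]1(COC)[C:7](=O)[C:6](C)=[CH:4]1`

The two reactions shown share their class: either one, taken from left to right as drawn, is a [2+2] cycloaddition of a ketene with an alkyne to a cyclobutenone.

Same in both: the alkyne, whose C4 end carries a hydrogen and whose C6 end carries a methyl group, and the ketene core, with C1 joined to C7 and an oxygen on C7. On the left-hand side of each reaction stand these two separate molecules. On the right-hand side stands one molecule, a cyclobutenone with a four-membered ring. The ring runs C1, C7, C6, C4 and back to C1. Two bonds are new on the right: C1-C4 and C7-C6. Neither side loses a connection between atoms outright, but two bonds change in kind: C1-C7 drops to a single bond, and C6-C4, triple on the left, is a double bond on the right. The one group changed sits on C1, twice over, on both sides of each reaction, so it stands directly on an atom whose bonds change. The methoxy member has two methoxy groups there, each bound to C1 through its oxygen. The methoxymethyl member has two methoxymethyl groups there, each bound to C1 through a methylene carbon, with the oxygen on that methylene carbon.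

Either member's reaction energy is a difference between the separate, relaxed molecules of the two sides: right-hand side less left-hand side; the four reaction energies are computed at B3LYP-D3(BJ)/def2-SVP for the gas phase; two reaction energies within 1.0 kcal/mol of each other are too close to call; otherwise the more negative one is named as the lower; structures are not part of the comparison: reactants and products are those of B3LYP-D3(BJ)/def2-SVP, and so are the harmonic frequencies; in the free energies the temperature is 298.15 K and each molecule is an ideal gas at 1 atm; a product that is one molecule has less free motion than the two reactants had, and only the free energy counts that loss of entropy.

In electronic energy, -59.7 kcal/mol is computed as the reaction energy of the methoxy member, -43.4 kcal/mol as that of the methoxymethyl member; the difference comes to 16.3 kcal/mol, and the lower value belongs to the methoxy member.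

In free energy the reaction energy of the methoxy member is -44.1 kcal/mol and that of the methoxymethyl member -27.4 kcal/mol; the methoxy member's reaction energy is the lower of the two, by 16.7 kcal/mol.

Subtracting the methoxy member's reaction energy from the methoxymethyl member's gives the energy of a formal exchange: the methoxymethyl member's reaction forwards, the methoxy member's backwards.

As the kind of energy changes, the methoxy member's reaction energy shifts by +15.6 kcal/mol, the methoxymethyl member's by +16.0 kcal/mol; that takes the difference from +16.3 kcal/mol to +16.7 kcal/mol: a change of 0.4 kcal/mol.

Within the class (63 counted pairs from 55 reactions), 0.6 kcal/mol is the median size of a difference's change, 15.6 kcal/mol that of a reaction energy's shift; in eight pairs out of ten the change is 1.5 kcal/mol or less; for the 57 pairs that can be ranked in electronic energy, the ranking in free energy is the same in 54, reversed in none and too close to call in 3; that count includes this pair.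

For a pair of the class that was not counted, the difference in electronic energy serves as the estimate in free energy, to within 1.5 kcal/mol eight times out of ten; of the 57 ranked pairs the ranking survives in 54; one reaction energy alone shifts by 15.6 kcal/mol in the median, at least double the 0.6 kcal/mol of a difference; the accuracy of the harmonic treatment is not what these counts test.

This pair's own difference changes by 0.4 kcal/mol between the two settings, within the rule's 1.5 kcal/mol; the ranking is the same both times: the methoxy member lies lower in electronic energy and in free energy.

How often such an estimate holds was counted on some computed cases of the class; for further cases it may hold less often.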